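Only one thing changes between these two alkynes: `C#CCC(F)F` carries a difluoromethyl group where `C#CCOC(F)(F)F` carries a trifluoromethoxy group. Everything else stays put, and the partner in each case is the same azide, `[N-]=[N+]=Nc1c(F)c(F)c(F)c(F)c1F`. Here is the reaction as drawn for the difluoromethyl member, and you can read the other one by swapping that one group: `Fc1c(F)c(F)c([N:8]=[N+:6]=[N-:5])c(F)c1F.FC(F)C[C:7]#[CH:2]>>Fc1c(F)c(F)c(-[n:8]2[n:6][n:5][cH:2][c:7]2CC(F)F)c(F)c1F`.

What do you see? Two bonds form: N8-C7 and N5-C2. N8 is the azide nitrogen that carries the fluorinated ring, and N5 is the terminal nitrogen. C2 is the alkyne carbon with the hydrogen, and C7 is the alkyne carbon with the chain.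

Where does the changed group sit? C7 carries a methylene, and the group hangs on that methylene. It stands on no atom that gains a bond, but on an atom next to one.

So what is open? What does the swap do to the barrier? Does it touch how far each new bond has come at the transition state? Does it touch the charges on the reacting atoms? And where does each step end?

Start with the barrier. Unless something else is named, barriers are counted from the separated molecules and given in electronic energy, in the gas phase, at ωB97M-V/def2-TZVP//B3LYP-D3(BJ)/def2-SVP. Across this pair, from the trifluoromethoxy member to the difluoromethyl member the barrier in electronic energy above the separated molecules at ωB97M-V/def2-TZVP//B3LYP-D3(BJ)/def2-SVP in the gas phase goes up by 2.8 kcal/mol, from 14.1 kcal/mol to 16.9 kcal/mol.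

Now open up each transition state and compare. You need two terms for that: by bond order is meant the Wiberg bond order in the IAO basis, by charge the IAO charge, at B3LYP-D3(BJ)/def2-SVP. Where on the path do you find these saddle points? The transition state is early in both members.

Now go bond by bond. The chain stands on C7. Ask about N8-C7 next: how far has it come in each member? Then ask the same of N5-C2, at the other alkyne carbon. And what about the charges on N8, N5 and C2? The two members are about the same in the share of its change in bond order that N8-C7 has made, the share of its change in bond order that N5-C2 has made, the charge on N8, the charge on N5 and the charge on C2, all at the transition state. Take that as the finding.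

What remains is C7 itself, the atom that carries the chain. What charge sits on it in each member? The charge on C7 at the transition state of the difluoromethyl member, 0.00 e, is more positive than that at the transition state of the trifluoromethoxy member, -0.03 e.

Now follow each path to its end. N8 is bonded to C7 and N5 to C2 in the ring that closes, which holds N8, N6, N5, C2 and C7, giving `Fc1c(F)c(F)c(-n2nncc2CC(F)F)c(F)c1F` in one member and `Fc1c(F)c(F)c(-n2nncc2COC(F)(F)F)c(F)c1F` in the other. What reaction energy do you get for each? The reaction energy in electronic energy between the separate, relaxed molecules of the two sides at ωB97M-V/def2-TZVP//B3LYP-D3(BJ)/def2-SVP in the gas phase for the trifluoromethoxy member, -73.9 kcal/mol, is lower than that for the difluoromethyl member, -72.2 kcal/mol.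

Now the barrier pair once more, as a last look. The barrier in electronic energy above the separated molecules at B3LYP-D3(BJ)/def2-SVP in the gas phase for the trifluoromethoxy member, 7.4 kcal/mol, is lower than that for the difluoromethyl member, 10.0 kcal/mol.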